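`C=C/[CH:4]=[N+:2](\C)[CH2-:8].CCO[C:1]#[CH:7]`

Notes on this one. The ring to watch has five atoms: C4, N2, C8, C1 and C7. The reaction as drawn: `C=C/[CH:4]=[N+:2](\C)[CH2-:8].CCO[C:1]#[CH:7]>>C=C[C@@H:4]1[N:2](C)[CH2:8][C:1](OCC)=[CH:7]1`. As drawn, from left to right, this step is a 1,3-dipolar cycloaddition of an azomethine ylide to an alkyne.

Read the left side atom by atom. N2 carries the formal plus charge, a methyl group and a double bond to C4. C4 carries a hydrogen and the vinyl group. C8 is a methylene end on N2 with the formal minus charge. In the other partner, C1 and C7 share the triple bond; C1 holds the ethoxy group through its oxygen, and C7 holds a hydrogen.

Two bonds form: C4-C7 and C8-C1. They join C4 and C8, the two outer atoms of the unit around N2, to the two alkyne carbons, so a ring closes. As drawn, C4-N2 drops to a single bond, and C7-C1 goes from triple to double. On the right side, N2 is neutral and keeps its methyl group, C8 is a ring methylene, and C4 is a new stereocentre bearing the vinyl group. The ethoxy group stays on C1, now a ring alkene carbon bonded to C8. That is what the drawing gives. The rest has to come from the calculation.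

Convention for these notes: unless something else is named, barriers are counted from the complex of the two partners and given in electronic energy, in the gas phase, at B3LYP-D3(BJ)/def2-SVP. Also, the bond orders are of Wiberg's kind, in the IAO basis. Along the path the bonds change in one stage.

Where does the transition state lie? The transition state lies at 22% of the stretch of the path in which the bonds change.

How high is the transition state? The calculation puts it at a 3.2 kcal/mol barrier above the complex of the two partners, in electronic energy at B3LYP-D3(BJ)/def2-SVP in the gas phase. Next to that stands a 4.1 kcal/mol barrier above the complex of the two partners, in electronic energy at ωB97M-V/def2-TZVP//B3LYP-D3(BJ)/def2-SVP in the gas phase.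

How far have the two forming bonds come at the transition state? The two forming bonds have made 16% of their change in bond order at the transition state, on average: by that measure (under 40% early, over 60% late) it is early; where it lies on the way, in per cent of the stretch, is another measure.

Now look at C4-C7 and C8-C1, where the point at 25% of the stretch of the path in which the bonds change has an electronic energy at B3LYP-D3(BJ)/def2-SVP in the gas phase of 3.1 kcal/mol above the complex of the two partners, with 2.63 Å for C4-C7 (bond order 0.17), 2.32 Å for C8-C1 (0.24).

Then back to the same two pairs, C4 with C7 and C8 with C1, where the point at 98% of that stretch has an energy of -59.1 kcal/mol, with 1.68 Å for C4-C7 (bond order 0.92), 1.53 Å for C8-C1 (0.96).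

Note: at 98% of that stretch the path is not yet at its end: the energy there lies 20.9 kcal/mol above the minimum at the product end of the path. The calculation gives a reaction energy of -80.0 kcal/mol between the minima at the two ends of the path, in electronic energy at B3LYP-D3(BJ)/def2-SVP in the gas phase.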